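In `COC(=O)[C:7]1=[CH:5][C@@H:9]2[O:6][C:1](=O)[C@H:8]1[CH:11]=[C:10]2C>>COC(=O)[c:7]1[cH:5][cH:9][c:10](C)[cH:11][cH:8]1.O=[C:1]=[O:6]`, the bonds C8-C1 and C9-O6 have to break, while O6-C1 rises to a double bond. The step drawn here, read from left to right, is a retro-Diels-Alder loss of carbon dioxide from the bicyclic adduct of a 2-pyrone and an alkyne. The reactant is built on a six-membered carbocycle, whose atoms in ring order are C7, C5, C9, C10, C11 and C8, and whose two drawn double bonds are C7-C5 and C11-C10. C8 and C9 are the two saturated atoms of this ring. They stand opposite one another, each carries one hydrogen, and both are stereocentres. A two-atom bridge spans them: O6 is bonded to C9, C1 is bonded to C8, and a single bond joins O6 to C1. C1 also bears a carbonyl oxygen, which makes the bridge a lactone unit. C7 carries the methyl ester group and is bonded to C8; C10 carries a methyl group and is bonded to C9. C5 and C11 bear one hydrogen each. None of the labelled atoms gains a new neighbour in this step. Breaking C8-C1 and C9-O6 frees the bridge as a unit of three atoms, C1, O6 and the carbonyl oxygen, and this unit is the carbon dioxide `O=[C:1]=[O:6]`, with C1 at its centre. In the carbocycle, C8-C7, C8-C11, C5-C9 and C9-C10, all drawn single in the reactant, gain double-bond character, and C7-C5 and C11-C10, drawn double, give up double-bond character. The carbocycle has become the benzene ring of the product `COC(=O)[c:7]1[cH:5][cH:9][c:10](C)[cH:11][cH:8]1`, with the ester group on C7 and the methyl group on C10 opposite one another, one hydrogen on each of C5, C9, C11 and C8, and its stereocentres gone. Counted from the reactant at its lowest located minimum; in this class one molecule passes through the saddle point; all at B3LYP-D3(BJ)/def2-SVP, geometries and harmonic frequencies too, as an ideal gas at 298.15 K and 1 atm. From electronic to Gibbs free energy a barrier adds three changes: zero-point energy, thermal enthalpy, and entropy times minus the temperature. The barrier goes from 15.7 kcal/mol in electronic energy to 13.7 kcal/mol in free energy: by -2.0 kcal/mol. One molecule keeps its translation and nearly all its rotation: the entropy term alone comes to -0.4 kcal/mol. 163 reactions of the class are counted: their median correction is -1.9 kcal/mol, and four of five run from -2.2 kcal/mol to -1.5 kcal/mol; here it lies inside that range. Among these reactions a correction of -1.9 kcal/mol brought the electronic barrier to the one in free energy, within a margin of 0.4 kcal/mol, in at least four cases in five. What the median correction gives here, 13.8 kcal/mol, misses the computed 13.7 kcal/mol by 0.1 kcal/mol: inside the margin.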